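What barrier and what transition state belong to the step `CC(=O)[N:9]=[S@@:7](C1CC1)[CH2:8][C:3](C)=[CH2:6]>>CC(=O)[N:9]([CH2:6][C:3](C)=[CH2:8])[S:7]C1CC1`?

The forecaster saw these structures, the bonds that change, the level, the medium and the question; it saw no number of the calculation. The step drawn here, read from left to right, is a [2,3] rearrangement of an allyl sulfilimine to an N-allyl sulfenamide.

The structures can be read directly. In the reactant, S7 carries the cyclopropyl ring, a double bond to N9, and C8, which begins the chain C8, C3, C6. C3 bears a methyl group and a double bond to C6, and N9 bears the acetyl group. In going to the product, C6-N9 forms and C8-S7 breaks, while C3-C8 rises to a double bond and both C6-C3 and S7-N9 drop to single bonds.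

The forecaster reasoned that the acetyl group on N9 would weaken the ylide character of the reactant. It expected the same group to slow the bond-forming end. The forecaster also argued that this group would make the neutral product much more stable than the charge-separated reactant, but was mistaken to credit the acetyl group, which does more to stabilize the reactant by delocalizing the negative charge on N9. It concluded that the step should run strongly downhill and that this should keep the barrier down. The methyl group on C3 was expected to stabilize positive character across the allyl carbons as sulfur left. For the geometry, the forecaster pictured a roughly synchronous saddle point. It expected the heavier carbon-sulfur bond to be stretched further in absolute terms than the carbon-nitrogen bond was contracted. The forecaster reasoned that such lengths would place the transition state near the midpoint of the coordinate, so that it should count as central.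

Now the geometry of the calculation. The path starts with C8-S7 measuring 1.87 Å at the reactant end of the path and reaches C8-S7 measuring 2.55 Å at the transition state. The forecast of 2.32 Å for C8-S7 came out 0.23 Å too short.

The forming bond ends with C6-N9 measuring 1.47 Å at the product end of the path, and the saddle point has C6-N9 measuring 2.25 Å at the transition state. The forecast of 2.12 Å for C6-N9 came out 0.13 Å too short, which counts as a hit.

Next comes the question of how far each bond has come. By bond order is meant the Wiberg bond order in the IAO basis, by charge the IAO charge, at B3LYP-D3(BJ)/def2-SVP. The optimised saddle point has a bond order of 0.31 for C6-N9 at the transition state and a bond order of 0.30 for C8-S7. Along the allyl chain it has a bond order of 1.44 for C6-C3 and a bond order of 1.47 for C3-C8. The charges on sulfur run from 0.86 e on S7 at the reactant end of the path to 0.52 e on S7 at the transition state. Those on nitrogen run from -0.71 e on N9 at the reactant end of the path to -0.56 e on N9 at the transition state.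

In terms of progress, C6-N9 stands at 31% of its change in bond order, while C8-S7 stands at 65% of its change in bond order. C8-S7 is further along than C6-N9 at the transition state. The saddle point is thus less synchronous than the forecaster pictured. As for the sequence, along the path C8-S7 changes before C6-N9, and the path has a single stage. On average the two forming and breaking bonds stand at 48% of their change in bond order at the transition state. The blind forecast that the transition state would be central holds: the saddle point is central.

That leaves the energy. What follows is free energy (low modes after Grimme, 1 atm) at ωB97M-V/def2-TZVP on geometries from B3LYP-D3(BJ)/def2-SVP in the gas phase, with each barrier counted from the reactant at its lowest located minimum, wherever nothing else is named. The calculation gives the step a reaction energy of -20.3 kcal/mol in free energy (low modes after Grimme, 1 atm) between the reactant and the product, each at its lowest located minimum at ωB97M-V/def2-TZVP//B3LYP-D3(BJ)/def2-SVP in the gas phase. How high is the climb? In the calculation, keeping the structures of the saddle point and of the minima on both sides as B3LYP-D3(BJ)/def2-SVP gave them, the barrier in free energy (low modes after Grimme, 1 atm) above the reactant at its lowest located minimum in the gas phase is 13.7 kcal/mol at B3LYP-D3(BJ)/def2-SVP, 13.6 kcal/mol at B3LYP-D3(BJ)/6-31G(d), 17.8 kcal/mol at B3LYP-D3(BJ)/def2-TZVP, 21.8 kcal/mol at PBE0-D3(BJ)/def2-TZVP and 25.3 kcal/mol at ωB97M-V/def2-TZVP. The blind forecast of 21.0 kcal/mol for the barrier in free energy (low modes after Grimme, 1 atm) above the reactant at its lowest located minimum at ωB97M-V/def2-TZVP//B3LYP-D3(BJ)/def2-SVP in the gas phase came out 4.3 kcal/mol too low.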